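One bond has to be made and one has to be broken in `C[SiH:1](C)[C@@H:3]1[CH:4]=[CH:5][CH:8]=[C:2]1CC#N>>C[SiH:1](C)[C@:2]1(CC#N)[CH:3]=[CH:4][CH:5]=[CH:8]1`. Si1-C2 forms. Si1-C3 breaks. Both belong to the one silicon atom.

What is the starting molecule? It is a five-membered carbon ring, running C3, C4, C5, C8, C2 and back to C3, with two double bonds drawn in it: C5-C4 and C2-C8. C3 is the one saturated ring carbon, and it carries a hydrogen and the silyl group.

What is the product? It is built on the same five ring atoms and again has two double bonds, now C3-C4 and C8-C5. The saturated ring carbon is now C2, which carries the silyl group and a side chain. Reactant and product are isomers.

As drawn, from left to right, this step is a [1,5]-sigmatropic shift of a silyl group around a cyclopentadiene ring.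

What sits on the reacting atoms? The silicon Si1 carries two methyl groups and one hydrogen, and all three stay on it. C2 and C3 are neighbours in the ring. C3 keeps its hydrogen throughout. C2 bears a methylene group that ends in a cyano group, so silicon arrives at the ring carbon that holds the side chain. In the product, C2 has no hydrogen: its four partners are the silicon, the methylene carbon and the ring atoms C3 and C8. C4, C5 and C8 each carry one hydrogen on both sides of the arrow.

What happens to the rest of the ring? C3-C4 rises to a double bond, and so does C8-C5. C2-C8 drops to a single bond, and so does C5-C4. These four ring bonds change in the same step as the two bonds at silicon.

Does the side chain take part? As drawn, no bond of the methylene group or the cyano group changes.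

Where, then, on the path between these two structures does the saddle point lie?

A bond's progress is the share made of its change in Wiberg bond order from end to end of the path; the energies, electronic, in the gas phase, at B3LYP-D3(BJ)/def2-SVP, count from the minimum at the reactant end of the path. The barrier comes to 14.8 kcal/mol, the reaction energy to +3.1 kcal/mol. The saddle point in numbers: Si1-C2 2.21 Å (bond order 0.39) and Si1-C3 2.21 Å (bond order 0.38). 52%: so far, on the mean, the two forming and breaking bonds have come at the saddle point; over 152 steps of the class, computed alike, the median is 51%, and the middle eight tenths run from 49% to 54%: this step lies inside that span. These steps split at their median reaction energy, +1.4 kcal/mol: the half with the lower reaction energies has its saddle points at a median of 50%, the other half at 52%: in this class the bonds have come less far at the saddle points of the steps with the lower reaction energies; this step is of the half with the higher reaction energies. Its class beside two others computed alike, in the order of their median reaction energies; each gives that median and the median of how far the bonds have come at the saddle points: 118 steps of the kind a 1,3-dipolar cycloaddition of a nitrile oxide to an alkyne: -76.2 kcal/mol, 18%; 174 steps of the kind a 6 pi electrocyclic ring closure: -22.7 kcal/mol, 40%; this step's own class, 152 steps: +1.4 kcal/mol, 51%. Within 3 points of the median of this step's class: there lie eight of ten or more of its steps, and so much a next step of the class has to allow for; less far the lower that next step's reaction energy.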